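`CC[CH:9]=[N+:6]=[N-:1].COC(=O)C[C:3](C)=[CH2:8]`

An ethyl group sits on C9 of the diazo compound, next to N6 and the terminal N1. In the alkene, C3 carries a methyl group and a methylene that leads on to the ester group, and C8 is a plain methylene end. As drawn, the step reads `CC[CH:9]=[N+:6]=[N-:1].COC(=O)C[C:3](C)=[CH2:8]>>CC[C@@H:9]1[N:6]=[N:1][CH2:8][C@@:3]1(C)CC(=O)OC`.

As drawn, from left to right, this step is a 1,3-dipolar cycloaddition of a diazo compound to an alkene.

What changes between the two sides? C9-C3 and N1-C8 are the new bonds. C9-N6 and C3-C8 each drop to a single bond. The product is a five-membered ring.

What should this cost, and what should it release? The forecaster reasoned that a carbonyl one carbon away from the alkene would give it no activation. It thought the alkyl diazo compound reactive enough to help somewhat. The forecaster expected the new quaternary centre at C3, with the ethyl-bearing C9 beside it, to raise the barrier above that of the unsubstituted parent pair. The forecaster also expected a strongly exothermic step, with two pi bonds traded for two new sigma bonds and a five-membered ring costing little.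

How high is the barrier, then? The level is ωB97M-V/def2-TZVP//B3LYP-D3(BJ)/def2-SVP in the gas phase, the energies are given in electronic energy and a barrier is counted from the separated molecules, unless something else is named. The calculation finds a 15.7 kcal/mol barrier above the separated molecules, in electronic energy at ωB97M-V/def2-TZVP//B3LYP-D3(BJ)/def2-SVP in the gas phase. The blind forecast of 21.0 kcal/mol for the barrier in electronic energy above the separated molecules at ωB97M-V/def2-TZVP//B3LYP-D3(BJ)/def2-SVP in the gas phase lies 5.3 kcal/mol over the calculated value.

Does that number survive a change in the kind of energy? Zero-point energy comes first, with a 17.3 kcal/mol barrier above the separated molecules, in electronic energy with zero-point energy at ωB97M-V/def2-TZVP//B3LYP-D3(BJ)/def2-SVP in the gas phase. Enthalpy is next, and the step has a 16.4 kcal/mol barrier above the separated molecules, in enthalpy at ωB97M-V/def2-TZVP//B3LYP-D3(BJ)/def2-SVP in the gas phase. Free energy brings a 31.9 kcal/mol barrier above the separated molecules, in free energy (harmonic, 1 atm) at ωB97M-V/def2-TZVP//B3LYP-D3(BJ)/def2-SVP in the gas phase. The treatment of the low modes yields a 31.6 kcal/mol barrier above the separated molecules, in free energy (low modes after Grimme, 1 atm) at ωB97M-V/def2-TZVP//B3LYP-D3(BJ)/def2-SVP in the gas phase.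

A standard state fixes the concentration at which every dissolved species is counted when a free energy is quoted. Counted that way, the saddle point stands at a 30.0 kcal/mol barrier above the separated molecules, in free energy (harmonic, 1 M) at ωB97M-V/def2-TZVP//B3LYP-D3(BJ)/def2-SVP in the gas phase. Treating the low modes as well leaves a 29.7 kcal/mol barrier above the separated molecules, in free energy (low modes after Grimme, 1 M) at ωB97M-V/def2-TZVP//B3LYP-D3(BJ)/def2-SVP in the gas phase.

What do other levels make of the same geometries? The barrier in electronic energy above the separated molecules in the gas phase, always with the saddle point and the minima on both sides as optimised at B3LYP-D3(BJ)/def2-SVP, comes to 11.1 kcal/mol at B3LYP-D3(BJ)/def2-SVP, 12.4 kcal/mol at M06-2X/6-31G(d), 17.8 kcal/mol at ωB97X-D/def2-TZVP and 15.7 kcal/mol at ωB97M-V/def2-TZVP. Going from B3LYP-D3(BJ)/def2-SVP to M06-2X/6-31G(d)//B3LYP-D3(BJ)/def2-SVP, in electronic energy in the gas phase, raises the barrier, counted from the separated molecules, by 1.3 kcal/mol. Against the same starting point, going from B3LYP-D3(BJ)/def2-SVP to ωB97X-D/def2-TZVP//B3LYP-D3(BJ)/def2-SVP, in electronic energy in the gas phase, raises the barrier, counted from the separated molecules, by 6.7 kcal/mol.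

Where does the step lead? The path has a -34.3 kcal/mol reaction energy between the minima at the two ends of the path, in electronic energy at ωB97M-V/def2-TZVP//B3LYP-D3(BJ)/def2-SVP in the gas phase. It also has a -26.1 kcal/mol reaction energy between the minima at the two ends of the path, in electronic energy at B3LYP-D3(BJ)/def2-SVP in the gas phase. The two sides show a -39.9 kcal/mol reaction energy between the separate, relaxed molecules of the two sides, in electronic energy at ωB97M-V/def2-TZVP//B3LYP-D3(BJ)/def2-SVP in the gas phase. The blind forecast of -36.0 kcal/mol for the reaction energy in electronic energy between the separate, relaxed molecules of the two sides at ωB97M-V/def2-TZVP//B3LYP-D3(BJ)/def2-SVP in the gas phase lies 3.9 kcal/mol over the calculated value.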